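Look first at the groups around the reacting atoms in `FC(F)(F)[C:7]([CH:3]=[CH2:6])=[CH2:8].Clc1ccccc1[CH:1]=[O:5]>>FC(F)(F)[C:7]1=[CH:3][CH2:6][O:5][C@H:1](c2ccccc2Cl)[CH2:8]1`. The trifluoromethyl group sits on C7, right next to the methylene end C8, and C3 links C7 to the other methylene end C6. On the aldehyde, C1 carries the benzene ring, with a chlorine on the ring position next to the point of attachment, and O5 is double-bonded to C1. Which bonds must form? C8-C1 and C6-O5 are the new bonds, closing a six-membered ring. C7-C3 rises to a double bond, while C8-C7, C3-C6 and C1-O5 each drop to a single bond.

The step drawn here, read from left to right, is a hetero-Diels-Alder reaction of a diene with a heterodienophile.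

What should you expect from these structures? The forecaster reasoned that an aldehyde should be a poor partner for an ordinary diene. It expected the trifluoromethyl group on C7 to weaken the diene as a donor and to raise the barrier further. It thought the ortho chlorine would activate the aldehyde somewhat. For the reaction energy, the forecaster reasoned that two pi bonds would be traded for two sigma bonds. It expected the lost conjugation of the diene and of the aryl carbonyl to trim that gain, but the net change should still be downhill.

How high is the barrier, then? For what comes now, energies are given in electronic energy at ωB97M-V/def2-TZVP//B3LYP-D3(BJ)/def2-SVP in the gas phase and a barrier is counted from the separated molecules, unless something else is named. The calculation gives a barrier of 21.7 kcal/mol at ωB97M-V/def2-TZVP//B3LYP-D3(BJ)/def2-SVP in the gas phase, in electronic energy, above the separated molecules. The blind forecast of 31.0 kcal/mol for the barrier in electronic energy above the separated molecules at ωB97M-V/def2-TZVP//B3LYP-D3(BJ)/def2-SVP in the gas phase came out 9.3 kcal/mol too high.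

Is that the only number you can quote for this saddle point? Zero-point energy is the vibrational energy that every molecule keeps even at the lowest temperature. Count it in and you get a barrier of 23.4 kcal/mol at ωB97M-V/def2-TZVP//B3LYP-D3(BJ)/def2-SVP in the gas phase, in electronic energy with zero-point energy, above the separated molecules. Enthalpy brings a barrier of 22.6 kcal/mol at ωB97M-V/def2-TZVP//B3LYP-D3(BJ)/def2-SVP in the gas phase, in enthalpy, above the separated molecules. And free energy? There you read a barrier of 37.0 kcal/mol at ωB97M-V/def2-TZVP//B3LYP-D3(BJ)/def2-SVP in the gas phase, in free energy (harmonic, 1 atm), above the separated molecules. The other treatment of the low modes gives a barrier of 38.3 kcal/mol at ωB97M-V/def2-TZVP//B3LYP-D3(BJ)/def2-SVP in the gas phase, in free energy (low modes after Grimme, 1 atm), above the separated molecules. Change the standard state and you have a barrier of 35.1 kcal/mol at ωB97M-V/def2-TZVP//B3LYP-D3(BJ)/def2-SVP in the gas phase, in free energy (harmonic, 1 M), above the separated molecules. Combine that standard state with the other low-mode treatment and you arrive at a barrier of 36.4 kcal/mol at ωB97M-V/def2-TZVP//B3LYP-D3(BJ)/def2-SVP in the gas phase, in free energy (low modes after Grimme, 1 M), above the separated molecules.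

Now keep the geometries and change the method. With the saddle point and the minima on both sides kept as optimised at B3LYP-D3(BJ)/def2-SVP, the barrier in electronic energy above the separated molecules in the gas phase comes to 15.6 kcal/mol at B3LYP-D3(BJ)/def2-SVP, 13.7 kcal/mol at PBE0-D3(BJ)/def2-SVP, 21.9 kcal/mol at ωB97X-D/6-311+G(d,p), 19.5 kcal/mol at ωB97X-D/def2-SVP and 21.7 kcal/mol at ωB97M-V/def2-TZVP. What does each change do, one at a time? To begin with, going from B3LYP-D3(BJ)/def2-SVP to PBE0-D3(BJ)/def2-SVP//B3LYP-D3(BJ)/def2-SVP, in electronic energy in the gas phase, lowers the barrier, counted from the separated molecules, by 1.9 kcal/mol. Then, going from B3LYP-D3(BJ)/def2-SVP to ωB97X-D/def2-SVP//B3LYP-D3(BJ)/def2-SVP, in electronic energy in the gas phase, raises the barrier, counted from the separated molecules, by 3.9 kcal/mol. Finally, going from B3LYP-D3(BJ)/def2-SVP to ωB97X-D/6-311+G(d,p)//B3LYP-D3(BJ)/def2-SVP, in electronic energy in the gas phase, raises the barrier, counted from the separated molecules, by 6.3 kcal/mol.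

What about the surroundings? First, at B3LYP-D3(BJ)/def2-SVP, in electronic energy, a conductor-like polarizable continuum model of acetonitrile in place of the gas phase raises the barrier, counted from the separated molecules, by 1.2 kcal/mol. Next, at B3LYP-D3(BJ)/def2-SVP, in electronic energy, the SMD (solvation model based on density) continuum model of acetonitrile in place of the gas phase moves the barrier, counted from the separated molecules, by 0.5 kcal/mol: the two values count as about the same. Then, at B3LYP-D3(BJ)/def2-SVP, in electronic energy, a conductor-like polarizable continuum model of toluene in place of the gas phase moves the barrier, counted from the separated molecules, by 0.6 kcal/mol: the two values count as about the same. Finally, at B3LYP-D3(BJ)/def2-SVP, in electronic energy, the SMD (solvation model based on density) continuum model of toluene in place of the gas phase moves the barrier, counted from the separated molecules, by 0.9 kcal/mol: the two values count as about the same.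

Where does the step lead? You find a -19.3 kcal/mol reaction energy at ωB97M-V/def2-TZVP//B3LYP-D3(BJ)/def2-SVP in the gas phase, in electronic energy, between the minima at the two ends of the path. You also find a -16.2 kcal/mol reaction energy at B3LYP-D3(BJ)/def2-SVP in the gas phase, in electronic energy, between the minima at the two ends of the path. The calculation adds a -29.8 kcal/mol reaction energy at ωB97M-V/def2-TZVP//B3LYP-D3(BJ)/def2-SVP in the gas phase, in electronic energy, between the separate, relaxed molecules of the two sides. The blind forecast of -19.0 kcal/mol for the reaction energy in electronic energy between the separate, relaxed molecules of the two sides at ωB97M-V/def2-TZVP//B3LYP-D3(BJ)/def2-SVP in the gas phase came out 10.8 kcal/mol too high.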